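Take nothing on trust, and begin with what is drawn at the reactant end of the path: `C[CH2:3][C@:6](O)([O-:4])[C:2](C)=[O:1]>>C[CH2:3][C@:2](C)([C:6](O)=[O:4])[O-:1]`. The step drawn here, read from left to right, is a 1,2-shift of a carbon group in the hydroxide adduct of an aliphatic 1,2-diketone, the migration step of the benzilic acid rearrangement. On the left, C6 holds four groups: a hydroxyl group, the oxygen O4, the methylene carbon C3 of an ethyl group, and C2. The formal negative charge stands on O4. C2 is a carbonyl carbon, double-bonded to O1 and carrying a methyl group.

Now check the right-hand side atom by atom. C3 is bonded to C2 and no longer to C6. C2 holds O1, which bears the negative charge, along with the methyl group, C3 and C6. C6 keeps its hydroxyl group and is double-bonded to O4. Count the changes as drawn: one bond forms, C3-C2, and one breaks, C6-C3. C2-O1 drops to a single bond, and O4-C6 rises to a double bond. C6 and C2 are neighbours on both sides, so C3 moves from one to the other. Each side has one carbonyl group, at a different carbon.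

Does the drawing say what this costs? It holds no energy, and for that the calculation must speak, on stated terms. Unless something else is named, an energy here is an electronic energy at B3LYP-D3(BJ)/ma-def2-SVP (with p functions on hydrogen) in a conductor-like polarizable continuum model of water, and a barrier is counted from the minimum at the reactant end of the path; the geometries were optimised in that medium too. By bond order is meant the Wiberg bond order in the IAO basis, by charge the IAO charge.

Keep an eye on C3, the one atom that changes partners. Where does it stand at the opening of the stretch in which the bonds change? At 1% of the stretch of the path in which the bonds change the electronic energy at B3LYP-D3(BJ)/ma-def2-SVP (with p functions on hydrogen) in a conductor-like polarizable continuum model of water is 7.0 kcal/mol above the minimum at the reactant end of the path, with C3-C2 at 2.30 Å (bond order 0.05), C6-C3 at 1.62 Å (0.86).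

Where does the transition state lie? The transition state comes at 38% of the stretch of the path in which the bonds change. What do C3-C2 and C6-C3 look like there? At 38% of the stretch of the path in which the bonds change the electronic energy at B3LYP-D3(BJ)/ma-def2-SVP (with p functions on hydrogen) in a conductor-like polarizable continuum model of water is 18.8 kcal/mol above the minimum at the reactant end of the path, with C3-C2 at 2.20 Å (bond order 0.29), C6-C3 at 2.10 Å (0.38).

The point at 38% of that stretch is not the path's end: its energy stands 25.7 kcal/mol above the minimum at the product end of the path. The calculation gives a -6.9 kcal/mol reaction energy in electronic energy between the minima at the two ends of the path at B3LYP-D3(BJ)/ma-def2-SVP (with p functions on hydrogen) in a conductor-like polarizable continuum model of water.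

How far have the two bonds at C3 changed at the transition state? The two forming and breaking bonds have made 44% of their change in bond order at the transition state, on average: by that measure (under 40% early, over 60% late) it is central; where it lies on the way, in per cent of the stretch, is another measure. The path has a single stage.

And how high is the barrier, with nothing granted in advance? The calculation finds a barrier of 18.8 kcal/mol in electronic energy above the minimum at the reactant end of the path at B3LYP-D3(BJ)/ma-def2-SVP (with p functions on hydrogen) in a conductor-like polarizable continuum model of water, and beside it stands a barrier of 21.9 kcal/mol in electronic energy above the minimum at the reactant end of the path at ωB97M-V/def2-TZVP//B3LYP-D3(BJ)/ma-def2-SVP (with p functions on hydrogen) in a conductor-like polarizable continuum model of water.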